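`N#CC[N:7]=[N+:5]=[N-:3].COC[C:6](C)=[CH2:2]>>COC[C@:6]1(C)[N:3]=[N:5][N:7](CC#N)[CH2:2]1`

`N#CC[N:7]=[N+:5]=[N-:3].C[C:6](C)=[CH2:2]>>C[C:6]1(C)[N:3]=[N:5][N:7](CC#N)[CH2:2]1`

The pair shown is made of two reactions of a single class: from left to right as drawn, a 1,3-dipolar cycloaddition of an azide to an alkene each time.

Same in both: the left-hand side holds two molecules, the azide with N7, N5 and N3 in a chain and a cyanomethyl group on N7, and an alkene whose C2 is a methylene end and whose C6 carries a methyl group. The right-hand side holds one molecule, with a five-membered ring of C6, N3, N5, N7 and C2. Two bonds are new on the right, N7-C2 and N3-C6, and they close that ring. N7-N5 drops to a single bond, and C2-C6 drops to a single bond; neither is lost. The formal charges on N5 and N3 are gone from the right-hand side. The one group changed is the other substituent on C6: a methoxymethyl group in the methoxymethyl member, a methyl group in the methyl member. It sits on C6 itself, an atom whose bonds change, on both sides: on the left on an alkene carbon, on the right on a ring carbon bonded to N3 and C2. In the methoxymethyl member's product C6 is a stereocentre, drawn as one configuration; in the methyl member's product C6 bears two methyl groups and is none.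

The four numbers rest on the structures optimised at B3LYP-D3(BJ)/def2-SVP, on which the harmonic frequencies are computed at the same level; two reaction energies within 1.0 kcal/mol of each other are too close to call; otherwise the more negative one is named as the lower; both reaction energies are defined alike: the difference between the separate, relaxed molecules of the two sides, with the left-hand side subtracted; the four reaction energies are computed at B3LYP-D3(BJ)/def2-SVP for the gas phase; free energy is meant at 298.15 K, with each molecule as an ideal gas at 1 atm; where two molecules become one, the free motion of two is traded for vibration in one, and the entropy so lost puts the reaction energy in free energy above the electronic one.

Taken in electronic energy, the reaction energy is -33.4 kcal/mol in the methoxymethyl member's case and -31.8 kcal/mol in the methyl member's; the two differ by 1.6 kcal/mol, with the methoxymethyl member the lower.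

For the reaction energy in free energy the calculation returns -15.8 kcal/mol for the methoxymethyl member and -14.2 kcal/mol for the methyl member: a difference of 1.6 kcal/mol, and the methoxymethyl member lies lower.

The difference, the methyl member's reaction energy less the methoxymethyl member's, is itself a reaction energy: that of a formal exchange, the methyl member's reaction run forwards and the methoxymethyl member's run backwards.

As the kind of energy changes, the methoxymethyl member's reaction energy shifts by +17.6 kcal/mol, the methyl member's by +17.6 kcal/mol; the difference is +1.6 kcal/mol both times: unchanged to the tenth.

For 490 pairs from 505 reactions of the class, the median shift of a reaction energy is 17.6 kcal/mol in size, the median change of a difference 0.4 kcal/mol; eight in ten differences change by 0.7 kcal/mol or less; ranking is possible in electronic energy for 350 pairs: in free energy the ranking comes out the same in 320, opposite in 1, too close to call in 29; this pair was itself counted.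

Looking ahead to the next pair of this class, the difference in electronic energy is kept as the estimate in free energy, with 0.7 kcal/mol either way covering eight cases out of ten; the lower member stays the lower in 320 of 350 pairs that can be ranked; one reaction energy alone shifts by 17.6 kcal/mol in the median, at least double the 0.4 kcal/mol of a difference; whether the harmonic treatment is right in itself, these counts do not say.

The rule holds exactly here: the difference is the same to the tenth at both settings; the methoxymethyl member stays the lower member, in electronic energy and in free energy.

How often such an estimate holds was counted on some computed cases of the class; for further cases it may hold less often.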